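Faced with `CC(C)[N:7]=[N+:8]=[N-:6].COC[C:3](C)=[CH2:5]>>COC[C@:3]1(C)[N:7](C(C)C)[N:8]=[N:6][CH2:5]1`, the forecaster thought first of how unequal the two alkene ends would be. What are you looking at on the board?

The step drawn here, read from left to right, is a 1,3-dipolar cycloaddition of an azide to an alkene. Partner A is `CC(C)[N:7]=[N+:8]=[N-:6]`, which bears N6, N7 and N8, and partner B is `[CH2:5]=[C:3](C)COC`, which bears C3 and C5.

Read the drawing before anything else. N7 carries the isopropyl group and N6 is the terminal nitrogen of the azide, with N8 between them. C3 and C5 are the two ends of the double bond. C3 bears a methyl group and the methoxymethyl arm, while C5 is a methylene end. N7-C3 forms, N6-C5 forms, and a ring of five atoms closes. In the drawing, N7-N8 drops to a single bond, and so does C3-C5.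

How did the forecaster weigh this pair? It reasoned that the azide would be only a weakly activated dipole. It expected the alkene to offer little electronic bias. The forecaster inferred that the frontier orbital interaction would be modest and that the barrier should reflect this.

Now the two new bonds, as the forecaster pictured them. The forecaster reasoned that the isopropyl group on N7 and the two substituents on C3 would delay the N7-C3 contact. It mistook the terminal nitrogen for the more nucleophilic end, which in an azide is the substituted nitrogen, and so reasoned that the terminal nitrogen should pair with the less substituted and electrophilic carbon. From that the forecaster expected N6-C5 to be noticeably shorter at the transition state and N7-C3 to stay longer. The forecaster concluded that both bonds would still be unformed and that the transition state would be central.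

Now you turn to the calculation. What kind of path is it? The path has a single stage.

Which frontier pairing has the narrower gap? The gap from the HOMO of partner A to the LUMO of partner B at B3LYP-D3(BJ)/def2-SVP, 7.2 eV, is larger than the gap from the HOMO of partner B to the LUMO of partner A at B3LYP-D3(BJ)/def2-SVP, 6.2 eV.

How high is the climb? You need the ground rules for that. What follows is free energy (low modes after Grimme, 1 atm) at ωB97X-D/def2-TZVP on geometries from B3LYP-D3(BJ)/def2-SVP in the gas phase, with each barrier counted from the complex of the two partners, wherever nothing else is named. For this step the calculation arrives at a 27.4 kcal/mol barrier in free energy (low modes after Grimme, 1 atm) above the complex of the two partners at ωB97X-D/def2-TZVP//B3LYP-D3(BJ)/def2-SVP in the gas phase. The blind forecast of 27.0 kcal/mol for the barrier in free energy (low modes after Grimme, 1 atm) above the complex of the two partners at ωB97X-D/def2-TZVP//B3LYP-D3(BJ)/def2-SVP in the gas phase came out 0.4 kcal/mol too low, which counts as a hit. Past the saddle point comes a -18.4 kcal/mol reaction energy in free energy (low modes after Grimme, 1 atm) between the minima at the two ends of the path at ωB97X-D/def2-TZVP//B3LYP-D3(BJ)/def2-SVP in the gas phase.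

And the geometry at the saddle point? The optimised structure has N7-C3 measuring 2.18 Å at the transition state. The forecast of 2.40 Å for N7-C3 came out 0.22 Å too long. The other new bond shows N6-C5 measuring 2.11 Å. The forecast of 2.12 Å for N6-C5 came out 0.01 Å too long, which counts as a hit. For scale, the ring of the product has N7-C3 measuring 1.48 Å at the product end of the path and N6-C5 measuring 1.48 Å.

One convention comes next: by bond order is meant the Wiberg bond order in the IAO basis, by charge the IAO charge, at B3LYP-D3(BJ)/def2-SVP. How far have the new bonds come? Here the saddle point shows N7-C3 with a bond order of 0.29 at the transition state and N6-C5 with a bond order of 0.38. Inside the two partners you find N7-N8 with a bond order of 1.45, C3-C5 with a bond order of 1.52 and N8-N6 with a bond order of 2.04. Between the partners, partner A has taken up 0.07 e of charge at the transition state, and partner B has given up 0.07 e of charge at the transition state.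

Now put the new bonds on a scale from reactant to product. N7-C3 has made 31% of its change in bond order at the transition state, and N6-C5 has made 38% of its change in bond order. On average the two forming bonds stand at 35% of their change in bond order. The blind forecast that the transition state would be central does not hold: this is an early transition state.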